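How high is the barrier of this step, and how far does that number differ from one level of theory to another?

Let us start with the drawing, and take it slowly: `CC(=O)[C:4](C)=[N+:6]=[N-:2].COC[C:8](C)=[S:1]>>COC[C@:8]1(C)[N:2]=[N:6][C@@:4](C)(C(C)=O)[S:1]1`. On the left, C4 carries a methyl group and an acetyl group, and it is double-bonded to N6, which in turn is double-bonded to the end nitrogen N2. N6 bears a formal positive charge and N2 a formal negative one. In the other molecule, C8 carries a methyl group and a methoxymethyl group, and it is double-bonded to S1.

The step drawn here, read from left to right, is a 1,3-dipolar cycloaddition of a diazo compound to a thiocarbonyl group.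

Two bonds must form, C4-S1 and N2-C8, and the product has a five-membered ring made of C4, N6, N2, C8 and S1. C4-N6 drops to a single bond, and so does S1-C8. At the saddle point the reacting atoms form a ring of five atoms, and the arrangement is s-cis: the oxygen of the non-reacting carbonyl group on C4 lies on the same side of its bond to C4 as the double bond C4-N6.

The saddle point and the minima on both sides were optimised at B3LYP-D3(BJ)/def2-SVP, and every other level here is a single point on those geometries. So your question comes in parts. What does each change of level do to the barrier? What is the barrier at each level? And what reaction energy does each level give?

For the energies, unless something else is named, an energy here is an electronic energy at B3LYP-D3(BJ)/def2-SVP in the gas phase and a barrier is counted from the separated molecules.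

Let us begin with the shifts, one level at a time. In electronic energy in the gas phase, the change from B3LYP-D3(BJ)/def2-SVP to B3LYP-D3(BJ)/def2-TZVP//B3LYP-D3(BJ)/def2-SVP raises the barrier, counted from the separated molecules, by 4.0 kcal/mol. Turning to the other single-point level, in electronic energy in the gas phase, the change from B3LYP-D3(BJ)/def2-SVP to M06-2X/6-311+G(d,p)//B3LYP-D3(BJ)/def2-SVP raises the barrier, counted from the separated molecules, by 2.7 kcal/mol.

Now for the barriers themselves, in the same order of levels: one set of structures, the saddle point and the minima on both sides as optimised at B3LYP-D3(BJ)/def2-SVP, gives a barrier in electronic energy above the separated molecules in the gas phase of 5.4 kcal/mol at B3LYP-D3(BJ)/def2-SVP, 9.4 kcal/mol at B3LYP-D3(BJ)/def2-TZVP and 8.1 kcal/mol at M06-2X/6-311+G(d,p).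

The remaining part of your question concerns the two ends of the path, the separate molecules on the left and the product `COC[C@]1(C)N=N[C@@](C)(C(C)=O)S1` on the right.

The level of the geometry gives a reaction energy of -24.6 kcal/mol at B3LYP-D3(BJ)/def2-SVP in the gas phase, in electronic energy, between the separate, relaxed molecules of the two sides. The first single-point level gives a reaction energy of -19.5 kcal/mol at B3LYP-D3(BJ)/def2-TZVP//B3LYP-D3(BJ)/def2-SVP in the gas phase, in electronic energy, between the separate, relaxed molecules of the two sides. The second one gives a reaction energy of -28.9 kcal/mol at M06-2X/6-311+G(d,p)//B3LYP-D3(BJ)/def2-SVP in the gas phase, in electronic energy, between the separate, relaxed molecules of the two sides.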